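Student: When this hydroxy oxetane opens to an aldehyde, where along the path does the hydrogen go across, and how high is the climb?

Start with what is drawn. The reactant `CC1(C)O[C:4](C)(C)[CH:7]1[OH:8]` is a ring of four atoms, one oxygen and three carbons. C4 is a ring carbon that carries two methyl groups and is bonded to the ring oxygen on one side and to C7 on the other. C7 carries one hydrogen and the hydroxyl group, whose oxygen is O8 and whose hydrogen is H8. The remaining ring carbon also bears two methyl groups. In the product `CC(C)(O[CH:4](C)C)[CH:7]=[O:8]` the ring is gone. C4-C7 breaks, O8-H8 breaks, and C4-H8 forms, so C4 ends as the central carbon of an isopropyl group on the ether oxygen. C7-O8 rises to a double bond, which makes C7 an aldehyde carbon. At the transition state the reacting atoms H8, O8, C7 and C4 form a ring of four atoms.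

What would one expect from these structures alone? A forecaster reasoned that a hydrogen shift across so small a ring should be costly, since the hydrogen would have to bridge two atoms only two bonds apart. It reasoned that opening the oxetane, the new carbonyl group at C7, and the methyl groups and ring oxygen on C4 should ease the cost. A barrier that is still high was therefore expected. The forecaster thought that C4-C7 would stretch before O8-H8 gives way, since it judged that stretch the cheapest motion and one that should make C4 ready to accept the hydrogen. The transition state was expected to sit midway along the bond changes. Because the forecaster pictured ring opening and hydrogen transfer in sequence, it expected a path in two stages over one saddle point.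

Now the calculation, with two conventions to begin. On energies, barriers are counted from the minimum at the reactant end of the path; unless something else is named they are given in electronic energy, in the gas phase, at B3LYP-D3(BJ)/def2-SVP. On bonding, by bond order is meant the Wiberg bond order in the IAO basis, by charge the IAO charge.

Look at the reactant end of the stretch and ask where H8 stands relative to O8 and C4: at 1% of the stretch of the path in which the bonds change the electronic energy at B3LYP-D3(BJ)/def2-SVP in the gas phase is 37.8 kcal/mol above the minimum at the reactant end of the path, with C4-H8 at 2.07 Å (bond order 0.00), O8-H8 at 0.98 Å (0.79), C4-C7 at 1.86 Å (0.86).

Next, ask where the top of the climb is. The transition state lies at 27% of the stretch of the path in which the bonds change. The position, judged by the bonds: the blind forecast that the transition state would be central holds: judged by how far the bond changes have come, the transition state is central. Its height is a barrier in electronic energy above the minimum at the reactant end of the path at B3LYP-D3(BJ)/def2-SVP in the gas phase that comes to 78.7 kcal/mol. A second level, applied to the same geometries, yields a barrier in electronic energy above the minimum at the reactant end of the path at ωB97M-V/def2-TZVP//B3LYP-D3(BJ)/def2-SVP in the gas phase that comes to 81.3 kcal/mol. Set against these heights, the blind forecast of 50.0 kcal/mol for the barrier in electronic energy above the minimum at the reactant end of the path at B3LYP-D3(BJ)/def2-SVP in the gas phase came out 28.7 kcal/mol too low.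

You also asked about the sequence of the two breaking bonds. The blind forecast that C4-C7 would change before O8-H8 along the path stays open: the calculation does not settle it. What can be said about the new bond to C4 is that at the transition state, C4-H8 is less advanced than C4-C7.

As for the shape of the path as a whole, the blind forecast that the path would run in two stages does not hold: the path runs in one stage.

Finally go to the product end and look again at the same three distances, now with H8 on carbon and the ring open: at 100% of the stretch of the path in which the bonds change the electronic energy at B3LYP-D3(BJ)/def2-SVP in the gas phase is 21.5 kcal/mol above the minimum at the reactant end of the path, with C4-H8 at 1.08 Å (bond order 0.82), O8-H8 at 2.02 Å (0.00), C4-C7 at 2.35 Å (0.04).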